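Which bonds have to be made and broken in `C[C:9](C)=[C:3]=O.C[C:1]#[C:6]c1ccoc1>>C[C:9]1(C)[C:3](=O)[C:6](c2ccoc2)=[C:1]1C`?

As drawn, from left to right, this step is a [2+2] cycloaddition of a ketene with an alkyne to a cyclobutenone.

Two bonds have to be made, C9-C1 and C3-C6, and each of them joins an atom of one molecule to an atom of the other. Nothing has to come apart entirely. What gives way is bond order as drawn: C9-C3 drops to a single bond, and C6-C1, a triple bond on the left, stands as a double bond on the right.

Now look at who brings what. The ketene is `C[C:9](C)=[C:3]=O`: C9 carries two methyl groups, and C3, the central carbon of the cumulated chain, carries the oxygen. The alkyne is `C[C:1]#[C:6]c1ccoc1`: C1 carries one methyl group, and C6 carries a furan ring, attached through a beta carbon of that ring.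

On the right stands one molecule, `C[C:1]1=[C:6](c2ccoc2)[C:3](=O)[C:9]1(C)C`, with a four-membered all-carbon ring. The ring's atoms are C9, C3, C6 and C1, in that order. The new bonds pair the oxygen-bearing C3 with the furan-bearing C6, and the dimethyl-bearing C9 with the methyl-bearing C1. The carbon-oxygen double bond at C3 is now a ring ketone, and the furan ring hangs on the ring alkene at C6.

Both reaction energies are differences between the separate, relaxed molecules of the two sides, product side less reactant side; throughout this class two molecules become one; a single level serves throughout, B3LYP-D3(BJ)/def2-SVP in the gas phase, for geometries and harmonic frequencies too. This step's reaction energy is -47.8 kcal/mol in electronic energy and -44.2 kcal/mol with zero-point energy: a correction of +3.6 kcal/mol. The correction is a change in zero-point energy, the energy that every vibration keeps even at absolute zero: where two molecules join, part of their translation and rotation turns into new vibrations, which add to the product side's zero-point energy. Class aside, over 22,029 computed steps in which two molecules become one, none larger than 28 non-hydrogen atoms, the corrections have their median at +4.5 kcal/mol; +3.4 kcal/mol to +5.6 kcal/mol holds four in five; a step of an unknown class can go by this: add 4.5 kcal/mol to its electronic reaction energy, give or take 1.1 kcal/mol. That count is mostly of cycloadditions, though, and a whole class of any kind can lie outside its margin. Within the class, over 76 counted steps, the correction has its median at +4.0 kcal/mol; +3.5 kcal/mol to +5.2 kcal/mol holds four of five; the step told here stands inside that range. The reaction energy with zero-point energy of a further step of this class is estimated by its electronic reaction energy plus 4.0 kcal/mol, the margin being 1.2 kcal/mol, as far as that range reaches from the median; it is the correction's spread that the margin measures: how accurate the reaction energy is at this level is another matter. For this step the count of molecules alone leads to -43.3 kcal/mol, the calculation to -44.2 kcal/mol: a gap of 0.9 kcal/mol, inside the count's margin of 1.1 kcal/mol. With the class known, -47.8 kcal/mol plus 4.0 kcal/mol comes to -43.8 kcal/mol, which leaves 0.4 kcal/mol to the computed -44.2 kcal/mol, inside the class's margin of 1.2 kcal/mol; of the two the class's rule lands nearer.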